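How do I read `Br[C:5]#[N+:9][O-:7].C/[CH:4]=[CH:8]/c1ccccc1Cl>>C[C@@H:4]1[O:7][N:9]=[C:5](Br)[C@H:8]1c1ccccc1Cl` from the drawing, and how high is its barrier?

Two bonds have to form, C5-C8 and O7-C4. C8-C4 drops to a single bond, and C5-N9, drawn triple on the left, is drawn double on the right. The formal charges drawn on N9 and O7 are gone on the right. Walk around the product and you pass C4, O7, N9, C5 and C8 and return to C4, so a ring of five atoms has closed.

As drawn, from left to right, this step is a 1,3-dipolar cycloaddition of a nitrile oxide to an alkene.

Partner A is `[O-:7][N+:9]#[C:5]Br`, which bears C5, O7 and N9, and partner B is `C/[CH:4]=[CH:8]/c1ccccc1Cl`, which bears C4 and C8.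

Now look at what sits on the reacting atoms. Bromine stands on C5 and a methyl group on C4. C8 carries a benzene ring with chlorine on the carbon next to the point of attachment. All three groups stay on the same atoms in the product.

That leaves several open questions. How close have the new partners in each bond come at the transition state? Does anything lie between the two ends of the path? Does charge pass from one partner to the other? Take the distances to begin with. The reacting atoms form a ring of five atoms at the saddle point, with lengths of 2.26 Å for C5-C8 and 2.37 Å for O7-C4 at the transition state. In the product ring, the same pairs of atoms reach a C5-C8 distance of 1.51 Å at the product end of the path and an O7-C4 distance of 1.46 Å.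

How far has each bond change gone? Here a definition is needed: by bond order is meant the Wiberg bond order in the IAO basis, by charge the IAO charge, at B3LYP-D3(BJ)/def2-SVP. The calculation finds a bond order of 0.25 for C5-C8 at the transition state, next to a bond order of 0.20 for O7-C4. The bonds already present in the partners show a bond order of 2.08 for C5-N9, a bond order of 1.59 for C8-C4 and a bond order of 1.39 for O7-N9. The two forming bonds have made 24% of their change in bond order on average. This is an early transition state.

Is there any stop along the way? The path has a single stage.

And the charge? Partner B has given up 0.08 e of charge at the transition state, and partner A has taken up 0.08 e of charge at the transition state.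

Now for the height. The setting, unless another is named: electronic energy, ωB97M-V/def2-TZVP//B3LYP-D3(BJ)/def2-SVP, the gas phase, with a barrier measured from the separated molecules. How much does the number depend on the method? With the saddle point and the minima on both sides kept as optimised at B3LYP-D3(BJ)/def2-SVP, the barrier in electronic energy above the separated molecules in the gas phase comes to 3.2 kcal/mol at B3LYP-D3(BJ)/def2-SVP, 5.4 kcal/mol at B3LYP-D3(BJ)/def2-TZVP, 7.7 kcal/mol at M06-2X/6-31G(d), 11.9 kcal/mol at M06-2X/def2-TZVP and 8.2 kcal/mol at ωB97M-V/def2-TZVP. What happens with a continuum medium around the molecules? At B3LYP-D3(BJ)/def2-SVP, in electronic energy, the SMD (solvation model based on density) continuum model of acetonitrile in place of the gas phase raises the barrier, counted from the separated molecules, by 1.5 kcal/mol.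

Where does the step end? It closes with a -58.4 kcal/mol reaction energy between the separate, relaxed molecules of the two sides, in electronic energy at ωB97M-V/def2-TZVP//B3LYP-D3(BJ)/def2-SVP in the gas phase.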